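The step as drawn, `FC(F)[C:2]#[N+:7][S-:1].CC[C:6]#[C:3]C(=O)OC>>CC[c:6]1[c:2](C(F)F)[n:7][s:1][c:3]1C(=O)OC`, has a difluoromethyl group on C2, an ethyl group on C6 and a methyl ester group on C3.

The step drawn here, read from left to right, is a 1,3-dipolar cycloaddition of a nitrile sulfide to an alkyne.

The carbon next to C2 bears two fluorine atoms and one hydrogen atom. The ethyl group is attached to C6 through its methylene carbon, and the ester group is attached to C3 through its carbonyl carbon. None of C2, C3, C6 or S1 carries a hydrogen atom. The left side holds two separate molecules. The nitrile sulfide `FC(F)[C:2]#[N+:7][S-:1]` has a triple bond C2-N7, a formal positive charge on N7 and a formal negative charge on S1. The alkyne `CC[C:6]#[C:3]C(=O)OC` has its triple bond at C6-C3. The right side holds one molecule, `CC[c:6]1[c:2](C(F)F)[n:7][s:1][c:3]1C(=O)OC`, whose five-membered ring contains one sulfur, one nitrogen and three carbon atoms. Two bonds form in the drawing. The new bond C2-C6 joins the nitrile carbon to the ethyl-bearing alkyne carbon, and the new bond S1-C3 joins the sulfur to the ester-bearing alkyne carbon. No connection between atoms on the left is gone from the right. C2-N7 and C6-C3 stand in the product as ring bonds, neither of them still triple. N7 and S1 carry no formal charge in the product.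

Each reaction energy is the difference between the separate, relaxed molecules of the two sides: what the product side has, less what the reactant side has; in this class two molecules become one; energies, geometries and harmonic frequencies alike come from B3LYP-D3(BJ)/def2-SVP, gas phase.

The electronic reaction energy of this step, -93.7 kcal/mol, becomes -89.5 kcal/mol with zero-point energy: the correction amounts to +4.2 kcal/mol.

Zero-point energy is what vibrations hold even at absolute zero; one molecule made from two has more vibrations than the two had together.

Over all 22,029 computed steps in which two molecules become one, whatever their class, none larger than 28 non-hydrogen atoms, around a median of +4.5 kcal/mol, four in five of the corrections lie from +3.4 kcal/mol to +5.6 kcal/mol; for a step whose class is not counted, that gives: electronic reaction energy plus 4.5 kcal/mol, margin 1.1 kcal/mol. That margin comes from the classes counted, most of them cycloadditions, and holds less often outside them.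

For the 396 steps counted in this class alone the correction has a median of +4.1 kcal/mol and spans +3.6 kcal/mol to +4.8 kcal/mol in four cases of five; this step's own correction lies inside that range.

Knowing the class sharpens the estimate: add 4.1 kcal/mol to the electronic reaction energy of a further step to reach the one with zero-point energy, margin 0.7 kcal/mol, as far as that range reaches from the median; the two margins come from how far the corrections scatter; the error of the level itself is in neither.

This step by the coarser rule: -89.2 kcal/mol, against -89.5 kcal/mol from the calculation, a gap of 0.3 kcal/mol, inside that rule's margin of 1.1 kcal/mol.

By the class's median, -93.7 kcal/mol plus 4.1 kcal/mol, the estimate for this step is -89.6 kcal/mol: a gap of 0.1 kcal/mol to the computed -89.5 kcal/mol, inside the class's margin of 0.7 kcal/mol; on this step the class's rule is the closer of the two.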